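For the reaction `C/[N:5]=[N+:8](\C)[N-:1]C(=O)C(F)(F)F.C[C:2]#[C:6]C(F)F>>C[N:5]1[N:8](C)[N:1](C(=O)C(F)(F)F)[C:2](C)=[C:6]1C(F)F`, which bonds change, and how far does the barrier differ from one calculation of this saddle point to the next?

Begin with what has to be made: N5-C6 forms and N1-C2 forms. These are the two new bonds, and no bond of the drawing disappears outright. What gives way is multiple bonding: N5-N8 drops to a single bond, and C6-C2 drops to a double bond.

Now look at each partner, so that those labels mean something. The first partner, `C/[N:5]=[N+:8](\C)[N-:1]C(=O)C(F)(F)F`, is a chain of three nitrogens. N5 carries a methyl group and stands at the double-bonded end of the chain. N8, in the middle, carries the other methyl group and the formal positive charge. N1, at the far end, carries the formal negative charge and the trifluoroacetyl group. The second partner, the alkyne `C[C:2]#[C:6]C(F)F`, has a methyl group on C2 and a difluoromethyl group on C6.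

Read the new bonds against these groups. N5, with its methyl group, is joined to C6, the carbon with the difluoromethyl group. N1, with its trifluoroacetyl group, is joined to C2, the carbon with the methyl group. Both ends of the nitrogen chain thus find a carbon of the triple bond, so a ring closes. The product `C[C:2]1=[C:6](C(F)F)[N:5](C)[N:8](C)[N:1]1C(=O)C(F)(F)F` is a five-membered ring of three nitrogens in a row and two carbons, drawn with no formal charges. Its one ring double bond is C2=C6, and every ring atom keeps the group it brought along. At the saddle point of this step, the reacting atoms N5, N8, N1, C2 and C6 form a ring of five atoms.

Each number in a solvent rests on single points at the gas-phase geometries, in electronic energy at B3LYP-D3(BJ)/def2-SVP, and is set against the gas phase; the barrier is counted from the complex of the two partners; up to 0.5 kcal/mol counts as about the same. The calculation arrives at a barrier of 16.0 kcal/mol in the gas phase for this step. For acetonitrile, the conductor-like model raises the barrier by 0.8 kcal/mol; SMD raises it by 0.9 kcal/mol. For toluene, the conductor-like model raises the barrier by 0.4 kcal/mol; SMD raises it by 0.3 kcal/mol: both count as about the same as in the gas phase. In the conductor-like model the barrier comes out about the same in acetonitrile and in toluene: 0.4 kcal/mol apart. The charges are IAO charges. The labelled atoms are the three chain nitrogens N5, N8 and N1 and the two alkyne carbons C2 and C6: N5-C6 and N1-C2 form at them, N5-N8 drops to a single bond, and C6-C2 drops to a double bond. Signs aside, the labelled atoms bear 0.27 e less charge at the transition state than at the reactant end of the path. In every 100 steps computed alike whose labelled atoms bear over 0.10 e less charge, signs aside, at the transition state, acetonitrile in the conductor-like model lowers the barrier in 31, raises it in 33 and leaves it about the same in 36: this step belongs to the 33 with the higher barrier; in SMD acetonitrile raises this step's barrier.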